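How far can someone get with this step from the structures alone, before any calculation is opened?

Let us begin with what the forecaster could see, and what it could not. It had the drawn structures, the bonds that change, the level, the medium and the question. It had no number from the calculation, so it had to reason from the drawing as you or I would. Here is the step as drawn: `C/[N:2]=[N+:7](\C)[N-:6]C(=O)C(F)F.N#CC[C:4]#[CH:5]>>C[N:2]1[N:7](C)[N:6](C(=O)C(F)F)[CH:5]=[C:4]1CC#N`.

The step drawn here, read from left to right, is a 1,3-dipolar cycloaddition of an azimine to an alkyne.

To keep the two molecules apart, partner A is `C/[N:2]=[N+:7](\C)[N-:6]C(=O)C(F)F`, which bears N2, N6 and N7, and partner B is `[CH:5]#[C:4]CC#N`, which bears C4 and C5.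

Read the drawing slowly. N2 carries a methyl group and is double-bonded to N7, which carries a second methyl group and the formal positive charge. N6 carries the formal negative charge and the difluoroacetyl group. In the alkyne, C5 is the terminal carbon with its hydrogen, and C4 carries the cyanomethyl group. N2-C4 and N6-C5 form, and a five-membered ring closes. In the product, N2-N7 has dropped to a single bond, and the link between C4 and C5 is a double bond.

From there the forecaster had to reason toward three things: a barrier, two lengths and the look of the transition state. Take the barrier. The forecaster reasoned that an azimine was a reactive dipole. It also thought that the unactivated alkyne and the stabilized amide-bearing end should pull the other way, and it judged the climb from the complex on that balance. Next, the lengths. The forecaster expected N6-C5, the bond to the open terminal carbon, to be the shorter of the two forming bonds. N2-C4 would stay longer with the cyanomethyl group beside it. Last, the look of the transition state. The forecaster reasoned that closing two new bonds into a stable ring should be strongly exothermic, so the transition state should lie early, with both forming bonds still long.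

Now we can open the calculation, and we will take the items one at a time. Energies come next, and what follows is enthalpy at ωB97M-V/def2-TZVP on geometries from B3LYP-D3(BJ)/def2-SVP in the gas phase, with each barrier counted from the complex of the two partners, wherever nothing else is named.

It helps to start with the frontier orbitals of the two partners. Partner A has the HOMO of partner A at -6.8 eV at B3LYP-D3(BJ)/def2-SVP and the LUMO of partner A at -2.1 eV at B3LYP-D3(BJ)/def2-SVP. Partner B has the HOMO of partner B at -8.1 eV at B3LYP-D3(BJ)/def2-SVP and the LUMO of partner B at 0.0 eV at B3LYP-D3(BJ)/def2-SVP. Pairing them across the two molecules, the gap from the HOMO of partner B to the LUMO of partner A at B3LYP-D3(BJ)/def2-SVP, 6.0 eV, is smaller than the gap from the HOMO of partner A to the LUMO of partner B at B3LYP-D3(BJ)/def2-SVP, 6.8 eV.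

So to the climb itself. A preliminary look gives a barrier that comes to 3.8 kcal/mol above the separated molecules, in electronic energy at B3LYP-D3(BJ)/def2-SVP in the gas phase. The figure to keep in mind is a barrier that comes to 18.8 kcal/mol above the complex of the two partners, in enthalpy at ωB97M-V/def2-TZVP//B3LYP-D3(BJ)/def2-SVP in the gas phase. For this barrier, the blind forecast of 16.5 kcal/mol for the barrier in enthalpy above the complex of the two partners at ωB97M-V/def2-TZVP//B3LYP-D3(BJ)/def2-SVP in the gas phase turned out 2.3 kcal/mol too low.

You may ask what the climb is made of. Each partner has to change its shape, and the electronic distortion energy of partner A at B3LYP-D3(BJ)/def2-SVP in the gas phase, 10.5 kcal/mol, and that of partner B, 11.4 kcal/mol, are about the same. Once distorted, the two partners meet with an electronic interaction energy of -18.2 kcal/mol between the two distorted partners at the transition state at B3LYP-D3(BJ)/def2-SVP in the gas phase. At the other end of the step stands a reaction energy of -47.6 kcal/mol between the minima at the two ends of the path, in enthalpy at ωB97M-V/def2-TZVP//B3LYP-D3(BJ)/def2-SVP in the gas phase.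

Now for the geometry, where along the path the bonds change in one stage. The bond to the substituted carbon comes out with N2-C4 at 2.17 Å at the transition state. The forecast of 2.38 Å for N2-C4 turned out 0.21 Å too long. The bond to the terminal carbon comes out with N6-C5 at 2.10 Å. The forecast of 2.22 Å for N6-C5 turned out 0.12 Å too long, which counts as a hit. For comparison, the ring in its finished form has N2-C4 at 1.40 Å at the product end of the path and N6-C5 at 1.42 Å.

Lengths are one way to place a saddle point, and bond orders are another. For these and for the atoms, charges are IAO charges and bond orders are Wiberg bond orders in the IAO basis, at B3LYP-D3(BJ)/def2-SVP. Looking at the two new bonds, the bond order of N2-C4 at the transition state, 0.34, and that of N6-C5, 0.34, are about the same. The bonds of the dipole and the alkyne show an N2-N7 bond order of 1.35 at the transition state, an N7-N6 bond order of 1.23 and a C4-C5 bond order of 2.46. The charge on N6 runs from -0.33 e on N6 at the reactant end of the path to -0.23 e on N6 at the transition state, and the charge on N2 runs from -0.22 e on N2 at the reactant end of the path to -0.20 e on N2 at the transition state.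

That leaves the last question, the place of the saddle point along the path. N2-C4 has covered 30% of the way to its product bond order, and N6-C5 has covered 33% of the way to its product bond order. N6-C5 and N2-C4 are about equally far along at the transition state. On average the two forming bonds stand at 32% of their change in bond order at the transition state. The blind forecast that the transition state would be early holds: the transition state is early.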